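`C/[N+:5]([CH2-:1])=[CH:4]/C#N.C[C:6]#[C:9]CO`

Two bonds have to be made in this step, C4-C9 and C1-C6, and none has to be broken. C1 is the anionic methylene end of `C/[N+:5]([CH2-:1])=[CH:4]/C#N`, and C4 is the carbon that carries the cyano group; the positively charged N5, with its methyl group, lies between them. C6 and C9 are the two carbons of the triple bond in `C[C:6]#[C:9]CO`, C6 bearing a methyl group and C9 the hydroxymethyl group. With both new bonds in place the atoms C1, N5, C4, C9 and C6 make up the five-membered ring of `C[N:5]1[CH2:1][C:6](C)=[C:9](CO)[C@@H:4]1C#N`. In the drawn product C9-C6 is a double bond where the alkyne had a triple bond, and N5-C4 has dropped from a double to a single bond. C4 has become a stereocentre that carries the cyano group next to the ring nitrogen.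

The saddle point and the minima on both sides of it were optimised at B3LYP-D3(BJ)/def2-SVP, and each of the other levels discussed below is a single point on those geometries. How high is the barrier at the geometry's own level? What do the other levels give for the same saddle point, and by how much does each number differ from that of the geometry's own level? On the convention, what follows is electronic energy at B3LYP-D3(BJ)/def2-SVP in the gas phase wherever nothing else is named, with each barrier counted from the separated molecules.

For the approach of the two molecules the optimisation level yields a barrier in electronic energy above the separated molecules at B3LYP-D3(BJ)/def2-SVP in the gas phase that comes to 1.2 kcal/mol. The second level of the series gives a barrier in electronic energy above the separated molecules at B3LYP/def2-SVP//B3LYP-D3(BJ)/def2-SVP in the gas phase that comes to 9.9 kcal/mol. The next level in the series returns a barrier in electronic energy above the separated molecules at B3LYP-D3(BJ)/def2-TZVP//B3LYP-D3(BJ)/def2-SVP in the gas phase that comes to 3.9 kcal/mol. The last level of the series gives a barrier in electronic energy above the separated molecules at M06-2X/def2-TZVP//B3LYP-D3(BJ)/def2-SVP in the gas phase that comes to 4.3 kcal/mol.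

The reaction energies are taken in the same order. Ring closure comes with a reaction energy of -73.8 kcal/mol in electronic energy between the separate, relaxed molecules of the two sides at B3LYP-D3(BJ)/def2-SVP in the gas phase. The second level of the series gives a reaction energy of -65.0 kcal/mol in electronic energy between the separate, relaxed molecules of the two sides at B3LYP/def2-SVP//B3LYP-D3(BJ)/def2-SVP in the gas phase. Then comes a reaction energy of -65.8 kcal/mol in electronic energy between the separate, relaxed molecules of the two sides at B3LYP-D3(BJ)/def2-TZVP//B3LYP-D3(BJ)/def2-SVP in the gas phase. The series ends with a reaction energy of -71.5 kcal/mol in electronic energy between the separate, relaxed molecules of the two sides at M06-2X/def2-TZVP//B3LYP-D3(BJ)/def2-SVP in the gas phase.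

What remains are the differences against the geometry's own level, which apply to this one saddle point and to these levels alone. As to the dispersion term, at B3LYP-D3(BJ)/def2-SVP, in electronic energy, the D3(BJ) dispersion term lowers the barrier, counted from the separated molecules, by 8.8 kcal/mol. As to the second comparison, in electronic energy in the gas phase, the change from B3LYP-D3(BJ)/def2-SVP to B3LYP-D3(BJ)/def2-TZVP//B3LYP-D3(BJ)/def2-SVP raises the barrier, counted from the separated molecules, by 2.7 kcal/mol. Finally, in electronic energy in the gas phase, the change from B3LYP-D3(BJ)/def2-SVP to M06-2X/def2-TZVP//B3LYP-D3(BJ)/def2-SVP raises the barrier, counted from the separated molecules, by 3.1 kcal/mol.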